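Looking at `C=C(C)/[CH:8]=[CH:6]\[CH:3]=[CH:2]/[CH2:9]C(F)(F)F>>C=C(C)[CH2:8]/[CH:6]=[CH:3]\[CH:2]=[CH:9]\C(F)(F)F`, the forecaster reasoned that the carbon skeleton should stay untouched while the double bonds slide along by one position. The step drawn here, read from left to right, is a [1,5]-sigmatropic hydrogen shift.

As drawn, the carbons C8, C6, C3, C2 and C9 form an open row, with double bonds at C6-C8 and C2-C3. C9 is a saturated carbon that carries H9 and the trifluoromethyl group, and C8 carries the isopropenyl group. H9-C9 breaks and H9-C8 forms. C9-C2 rises to a double bond, C2-C3 drops to a single bond, C3-C6 rises to a double bond and C6-C8 drops to a single bond.

The forecaster reasoned that the isopropenyl group on C8 would extend the conjugation of the reactant to a full triene and would stabilise the starting material. In the product that group would sit isolated on a saturated carbon, and the new double bond at C9-C2 would gain only a trifluoromethyl group. The step was therefore expected to run somewhat uphill. The forecaster argued that the trifluoromethyl group should stiffen the bond from C9 to H9 and make the hydrogen harder to move. So the barrier was expected to lie slightly above that of an unsubstituted chain.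

For the geometry, the forecaster pictured a hydrogen shared between two carbons in a cyclic arrangement, with both partial bonds stretched. The uphill slope should nudge the transition state a little toward the product side, so the forecaster expected H9-C8 to be a touch shorter than H9-C9. The forecaster reasoned that the hydrogen transfer would stay synchronous in its bonding changes, and it concluded that the transition state would be central.

The calculation locates a saddle point with a single imaginary frequency of 1616i cm-1. The path runs in one stage. The bond that breaks begins as H9-C9 at 1.10 Å at the reactant end of the path. The optimised saddle point has H9-C9 at 1.43 Å at the transition state. The forecast of 1.48 Å for H9-C9 came out 0.05 Å too long, which counts as a hit. On the receiving carbon the same structure has H9-C8 at 1.44 Å. The forecast of 1.44 Å for H9-C8 came out exactly right, which counts as a hit. H9-C8 at the transition state, 1.44 Å, and H9-C9, 1.43 Å, are about the same. The new bond then settles at H9-C8 at 1.11 Å at the product end of the path.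

The bond orders are of Wiberg's kind, in the IAO basis and the charges are IAO charges, at B3LYP-D3(BJ)/def2-SVP. The two bonds to the hydrogen stand at an H9-C8 bond order of 0.44 at the transition state and an H9-C9 bond order of 0.45. Along the carbon chain stand a C9-C2 bond order of 1.37 and a C3-C6 bond order of 1.50. The other two chain bonds carry a C2-C3 bond order of 1.42 and a C6-C8 bond order of 1.32.

How far has each bond to the hydrogen come? H9-C8 has covered 47% of the way to its product bond order, and H9-C9 has covered 52% of the way to its product bond order. The two forming and breaking bonds have made 49% of their change in bond order on average, with a synchronicity of 0.96 at the transition state. For the position of the saddle point on the path, the blind forecast that the transition state would be central holds: the transition state is central. H9-C9 and H9-C8 are about equally far along at the transition state. H9-C8 makes up 50% of the stretching of the two forming and breaking bonds in the imaginary mode, and H9-C9 makes up 50% of the stretching of the two forming and breaking bonds in the imaginary mode.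

Next come the charges on the atoms in play. The path opens with H9 with a charge of 0.16 e at the reactant end of the path, C9 with a charge of -0.29 e and C8 with a charge of -0.14 e. At the saddle point the same three atoms appear as H9 with a charge of 0.15 e at the transition state, C9 with a charge of -0.25 e and C8 with a charge of -0.21 e.

What remains is the energy of the step. Energies are given in electronic energy at PBE0-D3(BJ)/def2-SVP//B3LYP-D3(BJ)/def2-SVP in the gas phase, unless something else is named, and a barrier is counted from the reactant at its lowest located minimum. Between the two sides the calculation has a reaction energy of 3.3 kcal/mol in electronic energy between the separate, relaxed molecules of the two sides at PBE0-D3(BJ)/def2-SVP//B3LYP-D3(BJ)/def2-SVP in the gas phase.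

The surrounding medium is the next question. Going from the gas phase to the SMD (solvation model based on density) continuum model of toluene at B3LYP-D3(BJ)/def2-SVP, in electronic energy, moves the barrier, counted from the reactant at its lowest located minimum, by 0.8 kcal/mol, which counts as about the same. Going from the gas phase to the SMD (solvation model based on density) continuum model of acetonitrile at B3LYP-D3(BJ)/def2-SVP, in electronic energy, raises the barrier, counted from the reactant at its lowest located minimum, by 1.5 kcal/mol.

The height of the climb comes last, across several methods. The barrier in electronic energy above the reactant at its lowest located minimum in the gas phase, always with the saddle point and the minima on both sides as optimised at B3LYP-D3(BJ)/def2-SVP, comes to 36.3 kcal/mol at B3LYP-D3(BJ)/def2-SVP, 37.4 kcal/mol at B3LYP-D3(BJ)/6-31G(d), 38.6 kcal/mol at M06-2X/6-311+G(d,p), 38.7 kcal/mol at ωB97X-D/def2-TZVP and 34.0 kcal/mol at PBE0-D3(BJ)/def2-SVP. The blind forecast of 37.0 kcal/mol for the barrier in electronic energy above the reactant at its lowest located minimum at PBE0-D3(BJ)/def2-SVP//B3LYP-D3(BJ)/def2-SVP in the gas phase came out 3.0 kcal/mol too high.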